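`CC(C)c1ccc(-[c:7]2[n:6][s:3][c:5](=O)[o:4]2)cc1`

What must happen to the bonds C7-O4, S3-C5, C7-N6 and C5-O4 in `CC(C)c1ccc(-[c:7]2[n:6][s:3][c:5](=O)[o:4]2)cc1>>CC(C)c1ccc([C:7]#[N+:6][S-:3])cc1.O=[C:5]=[O:4]`, and what barrier does this step have? As drawn, from left to right, this step is a loss of carbon dioxide from a 1,3,4-oxathiazol-2-one to a nitrile sulfide.

Two bonds have to break, C7-O4 and S3-C5. No new bond forms between atoms that were unbonded, and the two remaining changes, at C7-N6 and C5-O4, lie in bonds that already exist. The reactant `CC(C)c1ccc(-[c:7]2[n:6][s:3][c:5](=O)[o:4]2)cc1` is one molecule built from a five-membered ring and a benzene ring. The five-membered ring runs through C7, N6, S3, C5 and O4 and back to C7, and it holds one sulfur, one nitrogen, one oxygen and two carbons. C7 lies between N6 and O4 and carries the benzene ring as its one substituent. C5 lies between S3 and O4 and carries an unlabelled carbonyl oxygen outside the ring. N6 and S3 are neighbours in the ring, and neither carries a substituent. The benzene ring bears an isopropyl group para to C7, and no bond of that group stands among the changes.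

Breaking C7-O4 and S3-C5 opens the five-membered ring and divides the molecule into two products. One is `CC(C)c1ccc([C:7]#[N+:6][S-:3])cc1`, in which C7 is triply bonded to N6, N6 bears a formal positive charge, and S3, bonded to N6 alone, bears a formal negative charge. The other is `O=[C:5]=[O:4]`, in which C5 holds O4 by a double bond beside the former carbonyl oxygen.

Barriers from the reactant at its lowest located minimum, in electronic energy, in the gas phase, on geometries optimised at B3LYP-D3(BJ)/def2-SVP. 33.7 kcal/mol at B3LYP/def2-SVP, 33.5 kcal/mol at B3LYP-D3(BJ)/def2-SVP: this step's barrier moves by -0.2 kcal/mol between the two. Over 170 steps of the class, computed alike, that change has a median of -0.2 kcal/mol; its middle eight tenths run from -0.4 kcal/mol to -0.1 kcal/mol: this step lies inside that span. Between B3LYP/def2-SVP and B3LYP-D3(BJ)/def2-SVP the class's median move is small, -0.2 kcal/mol: on a next step of this class computed alike it is the allowance that counts: 0.2 kcal/mol around the barrier at B3LYP/def2-SVP with the median added, as in eight of ten or more of these steps. On this step itself 33.7 kcal/mol with the median added gives 33.5 kcal/mol, 0.0 kcal/mol from the 33.5 kcal/mol at B3LYP-D3(BJ)/def2-SVP: within that allowance; without the median added the miss is 0.2 kcal/mol; this step is one of the 170 steps counted. On the same geometries the more reliable ωB97M-V/def2-TZVP gives this step a barrier of 41.0 kcal/mol.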